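On the board we have `CC1(C(=O)C(F)(F)F)CC[C:2](=[O+:3][O-:9])[CH2:7]C1>>C[C@@]1(C(=O)C(F)(F)F)CC[C:2]([O:3][OH:9])=[CH:7]C1`, and we start with the bonds: H7-C7 has to break and H7-O9 has to form. Reading the two sides of the arrow, C7-C2 rises to a double bond and C2-O3 drops to a single bond. O9 is the end oxygen of the carbonyl oxide, and C7 is the ring carbon bonded to C2 that gives up H7. A methyl group and a trifluoroacetyl group share the ring carbon opposite C2, and the drawing leaves both in place.

The step drawn here, read from left to right, is a 1,4-shift of a hydrogen from the syn alkyl group of a carbonyl oxide to its end oxygen.

So what is the barrier of this step? How many numbers can carry that name? Which kind of energy do we quote, and from which starting point do we count?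

We settle the ground for the numbers: unless the sentence names something else, read every energy as electronic energy at ωB97M-V/def2-TZVP on geometries from B3LYP-D3(BJ)/def2-SVP in the gas phase and every barrier as measured from the reactant at its lowest located minimum. For the saddle point between these two structures, the calculation gives a 14.1 kcal/mol barrier at ωB97M-V/def2-TZVP//B3LYP-D3(BJ)/def2-SVP in the gas phase, in electronic energy, above the reactant at its lowest located minimum.

Now we go through the kinds of energy, one at a time. With zero-point energy included we reach an 11.4 kcal/mol barrier at ωB97M-V/def2-TZVP//B3LYP-D3(BJ)/def2-SVP in the gas phase, in electronic energy with zero-point energy, above the reactant at its lowest located minimum. Enthalpy comes next, with an 11.1 kcal/mol barrier at ωB97M-V/def2-TZVP//B3LYP-D3(BJ)/def2-SVP in the gas phase, in enthalpy, above the reactant at its lowest located minimum. The harmonic free energy stands at a 12.1 kcal/mol barrier at ωB97M-V/def2-TZVP//B3LYP-D3(BJ)/def2-SVP in the gas phase, in free energy (harmonic, 1 atm), above the reactant at its lowest located minimum. Treating the low modes after Grimme, we write down an 11.8 kcal/mol barrier at ωB97M-V/def2-TZVP//B3LYP-D3(BJ)/def2-SVP in the gas phase, in free energy (low modes after Grimme, 1 atm), above the reactant at its lowest located minimum.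

A standard state is the reference concentration at which a dissolved species is assigned its free energy. Moving to the molar standard state, the harmonic treatment gives a 12.1 kcal/mol barrier at ωB97M-V/def2-TZVP//B3LYP-D3(BJ)/def2-SVP in the gas phase, in free energy (harmonic, 1 M), above the reactant at its lowest located minimum. The treatment after Grimme then gives an 11.8 kcal/mol barrier at ωB97M-V/def2-TZVP//B3LYP-D3(BJ)/def2-SVP in the gas phase, in free energy (low modes after Grimme, 1 M), above the reactant at its lowest located minimum.

We can take the same walk at the geometry level, this time counting shifts. Starting again from the bare electronic energy, at B3LYP-D3(BJ)/def2-SVP in the gas phase, electronic energy with zero-point energy in place of electronic energy lowers the barrier, counted from the reactant at its lowest located minimum, by 2.7 kcal/mol. On the next rung, at B3LYP-D3(BJ)/def2-SVP in the gas phase, enthalpy in place of electronic energy lowers the barrier, counted from the reactant at its lowest located minimum, by 3.0 kcal/mol. Closing that walk, at B3LYP-D3(BJ)/def2-SVP in the gas phase, free energy (harmonic, 1 M) in place of electronic energy lowers the barrier, counted from the reactant at its lowest located minimum, by 2.0 kcal/mol.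

A single molecule stands on the left of the arrow. So where does the count begin? The minimum at the reactant end of the path is a starting point of its own, and from it the climb comes out as a 14.1 kcal/mol barrier at ωB97M-V/def2-TZVP//B3LYP-D3(BJ)/def2-SVP in the gas phase, in electronic energy, above the minimum at the reactant end of the path.

Where does the step lead? It leads to `C[C@]1(C(=O)C(F)(F)F)C[CH:7]=[C:2]([O:3][OH:9])CC1`, with the former H7 on O9 and a double bond between C2 and C7.

The step has a -19.2 kcal/mol reaction energy at B3LYP-D3(BJ)/def2-SVP in the gas phase, in electronic energy, between the minima at the two ends of the path.

It also has a -22.2 kcal/mol reaction energy at ωB97M-V/def2-TZVP//B3LYP-D3(BJ)/def2-SVP in the gas phase, in electronic energy, between the minima at the two ends of the path.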